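`C1CCC([CH2:6]/[CH:8]=[CH:7]\[CH:1]=[CH:4]/[CH:9]=[CH2:2])C1>>C1CCC(/[CH:6]=[CH:8]/[CH:7]=[CH:1]\[CH:4]=[CH:9]/[CH3:2])C1`

`NC(=O)[CH2:6]/[CH:8]=[CH:7]\[CH:1]=[CH:4]/[CH:9]=[CH2:2]>>NC(=O)/[CH:6]=[CH:8]/[CH:7]=[CH:1]\[CH:4]=[CH:9]/[CH3:2]`

Read from left to right, both reactions drawn here are of one class: each is a [1,7]-sigmatropic hydrogen shift.

The single change between the two structures is the group on C6: a cyclopentyl group in the cyclopentyl member, a carbamoyl group in the carbamoyl member. The cyclopentyl group is a saturated ring of five carbon atoms; the carbamoyl group is a carbonyl carbon that bears an amino nitrogen. The rest of each molecule is the same open chain of seven carbons, C6, C8, C7, C1, C4, C9 and C2. C6 is a saturated carbon that holds H6 and a second hydrogen, and three conjugated double bonds, C8-C7, C1-C4 and C9-C2, run from it to the methylene end at C2. In both reactions the H6-C2 bond forms and the H6-C6 bond breaks. Along the chain, C6-C8, C7-C1 and C4-C9 each rises to a double bond; C8-C7, C1-C4 and C9-C2 each drops to a single bond. The changed group is bonded directly to C6, one of the two atoms between which H6 moves. Each product is a conjugated triene that ends in a methyl group at C2 and carries the cyclopentyl or carbamoyl group on the alkene carbon C6.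

The numbers compared are electronic energies in the gas phase; which barrier is the lower is said only for gaps over 1.0 kcal/mol; each structure is the one optimised at B3LYP-D3(BJ)/def2-SVP, whatever the level of its energy; for either member a barrier is the height above the reactant at its lowest located minimum. The barriers at B3LYP-D3(BJ)/def2-SVP are 20.6 kcal/mol for the cyclopentyl member and 18.9 kcal/mol for the carbamoyl member; between the two lies a gap of 1.7 kcal/mol, the carbamoyl member being the lower. The cyclopentyl member comes to a barrier of 22.7 kcal/mol at B3LYP-D3(BJ)/def2-TZVP, the carbamoyl member to one of 21.4 kcal/mol; the gap is 1.3 kcal/mol, and the lower barrier is the carbamoyl member's. The cyclopentyl member's barrier moves by +2.1 kcal/mol from B3LYP-D3(BJ)/def2-SVP to B3LYP-D3(BJ)/def2-TZVP, the carbamoyl member's by +2.5 kcal/mol; the carbamoyl member's barrier less the cyclopentyl member's makes a gap of -1.7 kcal/mol before the change and of -1.3 kcal/mol after, a move of 0.4 kcal/mol. Across 164 counted pairs of 66 reactions in this class, the same change of level moves a barrier by 2.1 kcal/mol in the median and a pair's gap by 0.2 kcal/mol, sizes without sign; eight of ten gaps move by 0.4 kcal/mol or less; counted over the 102 pairs whose gap is called at B3LYP-D3(BJ)/def2-SVP: the same order at B3LYP-D3(BJ)/def2-TZVP in 89, the other order in none, too close to call in 13; this pair is among those counted. When a further pair of the class is taken up, the gap at B3LYP-D3(BJ)/def2-SVP stands for the gap at B3LYP-D3(BJ)/def2-TZVP, give or take 0.4 kcal/mol in eight cases of ten; a barrier by itself moves by 2.1 kcal/mol in the median, at least twice as far as a gap (0.2 kcal/mol); how true either level is lies outside these numbers. For this pair the gap's move is 0.4 kcal/mol: within the 0.4 kcal/mol that covers eight cases of ten; and the order stands: the lower barrier is the carbamoyl member's at B3LYP-D3(BJ)/def2-SVP and at B3LYP-D3(BJ)/def2-TZVP.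

How often such an estimate holds was counted on some computed cases of the class; for further cases it may hold less often.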